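`N#Cc1cccc([C@:4]2(C(F)(F)F)[CH2:5][C:3](=O)[O:9]2)c1`

What becomes of the bonds C5-C3, C4-O9, C5-C4 and O9-C3 in `N#Cc1cccc([C@:4]2(C(F)(F)F)[CH2:5][C:3](=O)[O:9]2)c1>>N#Cc1cccc([C:4](C(F)(F)F)=[CH2:5])c1.O=[C:3]=[O:9]`?

As drawn, from left to right, this step is a loss of carbon dioxide from a beta-lactone ([2+2] cycloreversion to an alkene).

The reactant is a beta-lactone whose four-membered ring runs through C4, C5, C3 and O9. C3 is the carbonyl carbon of that ring: it carries a doubly bonded oxygen outside the ring, a single bond to the ring oxygen O9 and a single bond to the methylene carbon C5. C4 is the stereocentre as drawn. Beyond O9 and C5 it bears a trifluoromethyl group and a benzene ring, and that benzene ring has a cyano group meta to C4. C5 bears two hydrogens.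

Two bonds break, C5-C3 and C4-O9, and these two share no atom. No pair of atoms that stands apart in the reactant becomes bonded. The ring atoms divide into two pairs, C4 and C5 in one product and C3 and O9 in the other. C5-C4 rises to a double bond. That gives the alkene `[CH2:5]=[C:4](c1cccc(C#N)c1)C(F)(F)F`, with a methylene end at C5; C4 is a stereocentre in the reactant and none in this alkene. O9-C3 rises to a double bond. The other product, `O=[C:3]=[O:9]`, is carbon dioxide, made up of C3, O9 and the carbonyl oxygen of the lactone.

No structure was relaxed in a solvent model: each such model acts on the gas-phase geometries as they are; all barriers rest on electronic energies from B3LYP-D3(BJ)/def2-SVP; each barrier stands above the reactant at its lowest located minimum.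

This step's barrier stands at 39.7 kcal/mol in the gas phase and at 36.4 kcal/mol in a conductor-like polarizable continuum model of acetonitrile; the shift with the change of medium is -3.3 kcal/mol.

With 172 steps of this class counted, this change of medium moves the barrier by -4.1 kcal/mol in the median; -6.8 kcal/mol to -0.6 kcal/mol covers eight of ten steps; this step belongs to those counted and lies within that span.

Where a further step of this class comes in, the class's rule gives that step's barrier in the conductor-like model of acetonitrile as the one in the gas phase less 4.1 kcal/mol, plus or minus 3.5 kcal/mol, the span's greatest distance from the median; such a margin leaves the continuum model's own error aside; the margin of this class is larger than half of its median shift (3.5 kcal/mol against 4.1 kcal/mol): in eight of ten counted steps the barrier shifts the same way, by -6.8 kcal/mol at one end and -0.6 kcal/mol at the other.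

For the step at hand, 39.7 kcal/mol less 4.1 kcal/mol gives 35.6 kcal/mol; in the conductor-like model of acetonitrile the calculation finds 36.4 kcal/mol; the two lie 0.8 kcal/mol apart, inside the margin; with nothing taken off the gap would be 3.3 kcal/mol. With the geometries unchanged, a better level, ωB97M-V/def2-TZVP, gives this step a gas-phase barrier of 47.4 kcal/mol.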